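`F/[CH:4]=[CH:6]/[CH:9]=[CH2:1].O=C[CH:8]=[CH2:2]`

Start with what sits on the reacting carbons. All four members use the same diene, `[CH2:1]=[CH:9]/[CH:6]=[CH:4]/F`: C4 carries the fluorine, C1 is a methylene end, and C6 and C9 stand between them. The alkene is where the members part ways. C2 is a methylene end in every member, and C8 carries the group that varies, directly on a reacting atom. In `C=CC=O` that group is formyl, in `C=CC(=O)NC` methylcarbamoyl, in `C=CC(N)=O` carbamoyl and in `C=CC(=O)N(C)C` dimethylcarbamoyl.

The bonds are the same throughout, so the formyl member can stand for all of them: `F/[CH:4]=[CH:6]/[CH:9]=[CH2:1].O=C[CH:8]=[CH2:2]>>O=C[C@H:8]1[CH2:1][CH:9]=[CH:6][C@H:4](F)[CH2:2]1`. C1-C8 and C4-C2 are the two new bonds, and the reacting atoms form a ring of six at the transition state. C8-C2 drops to a single bond, C9-C6 rises to a double bond, and C1-C9 and C6-C4 each drop to a single bond. Reading the drawn product, the carbon ring has six members, with C2 as the methylene between the carbon bearing fluorine and the carbon bearing the varied group.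

Now group the members as drawn. Each varied group joins C8 through a carbonyl carbon. The formyl group has a hydrogen on that carbon, and the other three have a nitrogen there, which gives one aldehyde and three amides. Among the amides, the nitrogen carries no methyl in the carbamoyl member, one in the methylcarbamoyl member and two in the dimethylcarbamoyl member. That nitrogen stands two bonds from C8, and the methyls sit one bond beyond it.

What would one expect from these drawings alone? The forecaster reasoned that the barrier would depend mainly on how strongly the group on C8 would draw electron density from the alkene. It reasoned that the formyl group would be the strongest acceptor of the four, because nothing on its carbonyl carbon would feed electrons back. The forecaster argued that an amide nitrogen would donate its lone pair into the carbonyl and that this would damp the withdrawal. Each added methyl on nitrogen should make that nitrogen a slightly better donor and should weaken the activation a little further. The forecaster expected a second penalty for the dimethylcarbamoyl member, with its two methyls pushing the amide plane partly out of conjugation with the alkene. The forecaster expected the barriers to rise in the order formyl, carbamoyl, methylcarbamoyl, dimethylcarbamoyl.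

Convention for everything below: what follows is electronic energy at ωB97M-V/def2-TZVP on geometries from B3LYP-D3(BJ)/def2-SVP in the gas phase wherever nothing else is named, with each barrier counted from the separated molecules.

Now the barriers. The blind forecast that the barriers would rise in the order the formyl member, the carbamoyl member, the methylcarbamoyl member and the dimethylcarbamoyl member does not hold: in rising order of the barrier in electronic energy above the separated molecules at ωB97M-V/def2-TZVP//B3LYP-D3(BJ)/def2-SVP in the gas phase: the dimethylcarbamoyl member, 15.7 kcal/mol; the carbamoyl member, 16.8 kcal/mol, and the methylcarbamoyl member, 16.9 kcal/mol, and the formyl member, 17.7 kcal/mol, about the same. That comes to a range of 2.0 kcal/mol between the lowest and the highest value of the barrier in electronic energy above the separated molecules at ωB97M-V/def2-TZVP//B3LYP-D3(BJ)/def2-SVP in the gas phase in the series.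

With the barriers down, take the other quantities one at a time, starting with the energy of the whole reaction. In the calculation, in rising order of the reaction energy in electronic energy between the separate, relaxed molecules of the two sides at ωB97M-V/def2-TZVP//B3LYP-D3(BJ)/def2-SVP in the gas phase: the dimethylcarbamoyl member, -50.7 kcal/mol; the methylcarbamoyl member, -49.6 kcal/mol, and the carbamoyl member, -49.5 kcal/mol, about the same; the formyl member, -47.5 kcal/mol.

Next, the geometry at the saddle point. How long is the new bond at the methylene end of the diene? Across the optimised structures, in rising order of the length of C1-C8 at the transition state: the carbamoyl member, 2.40 Å, and the methylcarbamoyl member, 2.40 Å, and the dimethylcarbamoyl member, 2.42 Å, about the same; the formyl member, 2.51 Å. On the other new bond, the structures show a C4-C2 distance of 2.06 Å at the transition state of the formyl member and a C4-C2 distance of 2.11 Å at the transition state of the methylcarbamoyl member. Then come a C4-C2 distance of 2.11 Å at the transition state of the carbamoyl member and a C4-C2 distance of 2.08 Å at the transition state of the dimethylcarbamoyl member.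

A definition for what comes next: by bond order is meant the Wiberg bond order in the IAO basis, at B3LYP-D3(BJ)/def2-SVP. How far have the two new bonds come at the saddle point? The transition state is early in all four members. On average the two forming bonds stand at 34% of their change in bond order at the transition state of the formyl member, and on average the two forming bonds stand at 35% of their change in bond order at the transition state of the methylcarbamoyl member. On average the two forming bonds stand at 35% of their change in bond order at the transition state of the carbamoyl member, and on average the two forming bonds stand at 36% of their change in bond order at the transition state of the dimethylcarbamoyl member.

How evenly do the two new bonds change? As computed, in rising order of the synchronicity at the transition state: the formyl member, 0.73; the dimethylcarbamoyl member, 0.82, and the carbamoyl member, 0.84, and the methylcarbamoyl member, 0.85, about the same. One member's own detail: at the transition state of the formyl member, C1-C8 is less advanced than C4-C2.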